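Student: Looking only at the two drawn structures, how high should I put the barrier of this cycloaddition, and how long are the two new bonds at the saddle point?

Let me answer by walking through what a forecaster thought who had nothing but those drawings. The forecaster pictured a single transition state in which the four ring carbons of the furan meet the two alkene carbons of the chlorovinyl ketone. The forecaster reasoned that the ketone polarises the alkene and that the carbon remote from the carbonyl group would be the end hungry for electrons. It reasoned that the ethyl group on the furan would push electron density toward the unsubstituted end of the four-carbon unit. The bond between those two ends was expected to be the shorter of the two new ones. The other new bond, between the carbon bearing the ethyl group and the carbon bearing the acetyl group, was expected to stay stretched. For the barrier, the forecaster thought of the stabilisation that the furan ring would give up and of the cost of bringing two molecules together, which it expected the ketone to offset in part. The forecaster assumed a reaction close to thermoneutral, so it expected a saddle point that is central.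

Now the structures themselves, with names for the two molecules: partner A is `CC[c:4]1[cH:5][cH:1][cH:9]o1`, which bears C1, C4, C5 and C9, and partner B is `CC(=O)/[CH:8]=[CH:6]/Cl`, which bears C6 and C8. The whole change reads `CC[c:4]1o[cH:9][cH:1][cH:5]1.CC(=O)/[CH:8]=[CH:6]/Cl>>CC[C@@:4]12O[C@@H:9]([CH:1]=[CH:5]1)[C@H:6](Cl)[C@H:8]2C(C)=O`. C4-C8 forms and C9-C6 forms, and the ring oxygen ends up as the bridge of the bicyclic product. C4-C5 drops to a single bond, C1-C9 drops to a single bond, C8-C6 drops to a single bond, and C5-C1 rises to a double bond. At the transition state the reacting atoms form a ring of six, in the endo arrangement, with the ketone's carbonyl group s-cis to the reacting C8-C6 double bond.

Start with geometry. The optimised saddle point has a single imaginary frequency of 418i cm-1, and in it one finds a C4-C8 distance of 2.54 Å at the transition state. On that distance, the forecast of 2.55 Å for C4-C8 was 0.01 Å too long, which counts as a hit. The second new bond shows a C9-C6 distance of 1.86 Å. The forecast of 2.15 Å for C9-C6 was 0.29 Å too long. For scale, the path ends with a C4-C8 distance of 1.59 Å at the product end of the path and a C9-C6 distance of 1.56 Å.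

Next comes the question of how far the bonding has come at that point. A word on terms: by bond order is meant the Wiberg bond order in the IAO basis, by charge the IAO charge, at B3LYP-D3(BJ)/def2-SVP. In these terms, C4-C8 has covered 25% of the way to its product bond order at the transition state, and C9-C6 has covered 62% of the way to its product bond order. The motion along the imaginary mode can be divided between the two bonds as well: of the stretching of the two forming bonds in the imaginary mode, C9-C6 makes up 86%. Electrons have moved between the molecules too, for partner A has given up 0.28 e of charge at the transition state. Averaging over the pair, on average the two forming bonds stand at 43% of their change in bond order at the transition state. As to where the saddle point lies along the way, the blind forecast that the transition state would be central holds: the saddle point is central.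

Only now do we need energies, and they need a convention: barriers are counted from the separated molecules; unless something else is named they are given in free energy (harmonic, 1 atm), in the gas phase, at ωB97M-V/def2-TZVP//B3LYP-D3(BJ)/def2-SVP. It helps to see what the climb is made of. Bending the two molecules into their shapes at the saddle point costs an electronic distortion energy of partner A of 18.8 kcal/mol at B3LYP-D3(BJ)/def2-SVP in the gas phase and an electronic distortion energy of partner B of 18.1 kcal/mol at B3LYP-D3(BJ)/def2-SVP in the gas phase. Against this stands an electronic interaction energy of -23.4 kcal/mol between the two distorted partners at the transition state at B3LYP-D3(BJ)/def2-SVP in the gas phase. The result is a barrier of 13.4 kcal/mol in electronic energy above the separated molecules at B3LYP-D3(BJ)/def2-SVP in the gas phase. The surroundings can be asked about as well: going from the gas phase to the SMD (solvation model based on density) continuum model of acetonitrile at B3LYP-D3(BJ)/def2-SVP, in electronic energy, moves the barrier, counted from the separated molecules, by 0.7 kcal/mol, which counts as about the same. The product side of the reaction comes with a 2.9 kcal/mol reaction energy in free energy (harmonic, 1 atm) between the separate, relaxed molecules of the two sides at ωB97M-V/def2-TZVP//B3LYP-D3(BJ)/def2-SVP in the gas phase. Finally, the quantity you asked about: the calculation arrives at a barrier of 31.6 kcal/mol in free energy (harmonic, 1 atm) above the separated molecules at ωB97M-V/def2-TZVP//B3LYP-D3(BJ)/def2-SVP in the gas phase. The blind forecast of 26.0 kcal/mol for the barrier in free energy (harmonic, 1 atm) above the separated molecules at ωB97M-V/def2-TZVP//B3LYP-D3(BJ)/def2-SVP in the gas phase was 5.6 kcal/mol too low.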